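What happens to the atoms in this step, and how far does its barrier depend on the way it is calculated?

Let us take it patiently, beginning with the groups that sit on the reacting atoms in the reaction as drawn: `C/[N:2]=[C:8](C)/[C:4](O)=[CH:3]\N>>C[N:2]1[C:8](C)=[C:4](O)[CH:3]1N`.

A class means here the same pattern of bonds that form, break or change their order, between the same elements; its members are steps of two public data sets, computed anew.

The reactant is an open chain with four reacting atoms in a row: N2, C8, C4 and C3. N2 carries a methyl group and no hydrogen. C8 carries a second methyl group. C4 carries a hydroxyl group. C3, at the far end of the chain, carries an amino group and one hydrogen. As drawn, a double bond joins N2 to C8 and a second double bond joins C4 to C3, with a single bond between C8 and C4. The molecule bears no formal charge, and N2 and C3 share no bond.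

Now read across the arrow, and keep your eye on those two ends of the chain. C3-N2 forms. C4-C3 drops to a single bond. C8-N2 drops to a single bond. C4-C8 rises to a double bond. No bond breaks, no hydrogen moves, and no group leaves its atom. Reactant and product are isomers, and the whole change takes place within one molecule, with no partner coming in.

What is new in the product is a ring of four atoms. N2 now bears its methyl group and single bonds to C8 and C3. C3 now bears the amino group, its hydrogen and N2. C8 and C4 keep their methyl and hydroxyl groups and share the double bond of the ring.

On geometries from B3LYP-D3(BJ)/def2-SVP throughout: electronic energies in the gas phase, with barriers from the minimum at the reactant end of the path.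

-0.2 kcal/mol: by so much this step's barrier moves from B3LYP/def2-SVP, 48.8 kcal/mol, to B3LYP-D3(BJ)/def2-SVP, 48.6 kcal/mol.

Over 261 steps of the class, computed alike, that change has a median of -0.1 kcal/mol; its middle eight tenths run from -0.7 kcal/mol to +0.4 kcal/mol: this step lies inside that span.

A small median move, -0.1 kcal/mol: what counts on a next step of this class computed alike is the allowance, 0.6 kcal/mol around the barrier at B3LYP/def2-SVP with the median added: it held in eight of ten or more of these steps.

On this step itself 48.8 kcal/mol with the median added gives 48.7 kcal/mol, 0.1 kcal/mol from the 48.6 kcal/mol at B3LYP-D3(BJ)/def2-SVP: within that allowance; with nothing added the two barriers lie 0.2 kcal/mol apart; this step is one of the 261 steps counted.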